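`N[CH2:4][CH2:6][CH:9]=[O:5]`

At the saddle point the reacting atoms form a ring of five: C4, H4, H9, C9 and C6. The starting molecule is `NCCC=O`, written with labels as `N[CH2:4][CH2:6][CH:9]=[O:5]`. It carries an amino group on C4, a methylene carbon C6 next to it, and an aldehyde carbon C9 that holds H9 and is doubly bonded to O5, which stands outside the ring. Around the ring, three bonds are given up and one is made. C9-H9 breaks, C4-H4 breaks and C6-C9 breaks, while H9-H4 forms. The fragments left are carbon monoxide `[C-]#[O+]`, the enamine `[CH2:6]=[CH:4]N` and dihydrogen `[H][H]`. In the drawn structures C4-C6 rises to a double bond, and the carbon-oxygen bond of the aldehyde is drawn triple in the product. One molecule thus becomes three in a single step.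

The saddle point and the minima on both sides of it were optimised once; each further level enters as a single point on those geometries. Two questions are open. How high is the barrier for this fragmentation, and by how much does the number move when the level is changed? As the convention for what follows, the level is B3LYP-D3(BJ)/def2-SVP in the gas phase and the energies are given in electronic energy, unless something else is named; a barrier is counted from the minimum at the reactant end of the path.

At the level of the geometries the calculation gives a 67.6 kcal/mol barrier in electronic energy above the minimum at the reactant end of the path at B3LYP-D3(BJ)/def2-SVP in the gas phase. For the energy between the two ends it gives a 32.3 kcal/mol reaction energy in electronic energy between the minima at the two ends of the path at B3LYP-D3(BJ)/def2-SVP in the gas phase.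

The nearest neighbour by name is the same level with its dispersion term left out. Here the calculation gives a 68.8 kcal/mol barrier in electronic energy above the minimum at the reactant end of the path at B3LYP/def2-SVP//B3LYP-D3(BJ)/def2-SVP in the gas phase. Beside it stands a 31.3 kcal/mol reaction energy in electronic energy between the minima at the two ends of the path at B3LYP/def2-SVP//B3LYP-D3(BJ)/def2-SVP in the gas phase. On the role of that term, the calculation finds that at B3LYP-D3(BJ)/def2-SVP, in electronic energy, the D3(BJ) dispersion term lowers the barrier, counted from the minimum at the reactant end of the path, by 1.1 kcal/mol.

The remaining level differs from the geometries' own in both parts of its name. For the climb it gives a 74.0 kcal/mol barrier in electronic energy above the minimum at the reactant end of the path at ωB97M-V/def2-TZVP//B3LYP-D3(BJ)/def2-SVP in the gas phase. The corresponding value across the path is a 28.6 kcal/mol reaction energy in electronic energy between the minima at the two ends of the path at ωB97M-V/def2-TZVP//B3LYP-D3(BJ)/def2-SVP in the gas phase. What is shown concerns these three levels and this one saddle point. Set against the level of the geometries, going from B3LYP-D3(BJ)/def2-SVP to ωB97M-V/def2-TZVP//B3LYP-D3(BJ)/def2-SVP, in electronic energy in the gas phase, raises the barrier, counted from the minimum at the reactant end of the path, by 6.4 kcal/mol.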